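The question: what barrier does the calculation give for the loss of sulfur dioxide from `CO[C:8]1=[C:3](C)[CH2:1][S:2](=O)(=O)[CH2:6]1`, and how far does that number differ from level to level? The five-membered ring holds a sulfonyl group at S2, between the methylene carbons C1 and C6. C1 is joined to C3, which carries a methyl group, and C6 is joined to C8, which carries a methoxy group; C3 and C8 share the ring's double bond. The step is `CO[C:8]1=[C:3](C)[CH2:1][S:2](=O)(=O)[CH2:6]1>>CO[C:8]([C:3](C)=[CH2:1])=[CH2:6].O=[S:2]=O`. C1-S2 and C6-S2 break, so the sulfur leaves as sulfur dioxide. C1-C3 rises to a double bond, C8-C6 rises to a double bond, and C3-C8 drops to a single bond, which leaves an open-chain diene.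

The saddle point and the minima on both sides were optimised at B3LYP-D3(BJ)/def2-SVP; each further level is a single point on those geometries. How high is the barrier, what is the reaction energy, and how far do the two numbers differ at each further level? The level is B3LYP-D3(BJ)/def2-SVP in the gas phase and the energies are given in electronic energy, unless something else is named; a barrier is counted from the reactant at its lowest located minimum. The calculation gives a barrier of 17.9 kcal/mol in electronic energy above the reactant at its lowest located minimum at B3LYP-D3(BJ)/def2-SVP in the gas phase. For the overall change there is a 5.0 kcal/mol reaction energy in electronic energy between the separate, relaxed molecules of the two sides at B3LYP-D3(BJ)/def2-SVP in the gas phase.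

What happens when the basis set alone changes? On those geometries there is a barrier of 23.3 kcal/mol in electronic energy above the reactant at its lowest located minimum at B3LYP-D3(BJ)/def2-TZVP//B3LYP-D3(BJ)/def2-SVP in the gas phase. Alongside it stands a 10.8 kcal/mol reaction energy in electronic energy between the separate, relaxed molecules of the two sides at B3LYP-D3(BJ)/def2-TZVP//B3LYP-D3(BJ)/def2-SVP in the gas phase. Set against B3LYP-D3(BJ)/def2-SVP, B3LYP-D3(BJ)/def2-TZVP//B3LYP-D3(BJ)/def2-SVP raises the barrier, counted from the reactant at its lowest located minimum, by 5.4 kcal/mol, both in electronic energy in the gas phase.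

What does B3LYP/6-31G(d) give on these geometries? It yields a barrier of 20.7 kcal/mol in electronic energy above the reactant at its lowest located minimum at B3LYP/6-31G(d)//B3LYP-D3(BJ)/def2-SVP in the gas phase. The two sides of the step are separated by a 3.3 kcal/mol reaction energy in electronic energy between the separate, relaxed molecules of the two sides at B3LYP/6-31G(d)//B3LYP-D3(BJ)/def2-SVP in the gas phase. Set against B3LYP-D3(BJ)/def2-SVP, B3LYP/6-31G(d)//B3LYP-D3(BJ)/def2-SVP raises the barrier, counted from the reactant at its lowest located minimum, by 2.8 kcal/mol, both in electronic energy in the gas phase.

Two further functionals remain. ωB97X-D/def2-SVP keeps the basis set of the optimisation and comes out with a barrier of 26.0 kcal/mol in electronic energy above the reactant at its lowest located minimum at ωB97X-D/def2-SVP//B3LYP-D3(BJ)/def2-SVP in the gas phase. For the overall change it has a 9.4 kcal/mol reaction energy in electronic energy between the separate, relaxed molecules of the two sides at ωB97X-D/def2-SVP//B3LYP-D3(BJ)/def2-SVP in the gas phase. Set against B3LYP-D3(BJ)/def2-SVP, ωB97X-D/def2-SVP//B3LYP-D3(BJ)/def2-SVP raises the barrier, counted from the reactant at its lowest located minimum, by 8.1 kcal/mol, both in electronic energy in the gas phase.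

What of M06-2X/6-311+G(d,p), where functional and basis set both differ from those of the optimisation? On the same geometries it yields a barrier of 25.8 kcal/mol in electronic energy above the reactant at its lowest located minimum at M06-2X/6-311+G(d,p)//B3LYP-D3(BJ)/def2-SVP in the gas phase. Beside it stands a 10.2 kcal/mol reaction energy in electronic energy between the separate, relaxed molecules of the two sides at M06-2X/6-311+G(d,p)//B3LYP-D3(BJ)/def2-SVP in the gas phase. Set against B3LYP-D3(BJ)/def2-SVP, M06-2X/6-311+G(d,p)//B3LYP-D3(BJ)/def2-SVP raises the barrier, counted from the reactant at its lowest located minimum, by 7.8 kcal/mol, both in electronic energy in the gas phase.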